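`C/C=[C:1](/C)[NH:6][C:4](N)=[O:7]`

The bonds of this step change in a ring of four atoms at the saddle point, C1, N6, C4 and O7, in the reaction `C/C=[C:1](/C)[NH:6][C:4](N)=[O:7]>>[H]/[N:6]=[C:4](\N)[O:7]/[C:1](C)=C\C`.

The steps classed with this one are steps that start from one molecule, taken from two public data sets and computed anew; they share one pattern of bonds with it: a carbon-oxygen bond forms, a carbon-nitrogen bond breaks, a carbon-nitrogen single bond becomes a double bond and a carbon-oxygen double bond becomes a single bond. Membership goes by the changing bonds and by which of them share an atom, not by what else the molecule bears; the largest member has 10 non-hydrogen atoms.

The reactant is a urea, and one of its two nitrogens, N6, carries a hydrogen and a butenyl group. That group is tied on through C1, a carbon of its own double bond. Besides N6, C1 bears a methyl group and the double bond to a carbon that holds the second methyl group and a hydrogen. C4 is the urea carbon: it bears N6, an unsubstituted amino group and O7, the carbonyl oxygen, which has C4 as its single neighbour. In this step C1-O7 forms and C1-N6 breaks. C4-N6 rises to a double bond and C4-O7 drops to a single bond. The product is an isourea, with the butenyl group now on oxygen. O7 bridges C4 and C1, N6 bears its hydrogen and the double bond to C4, and C1 has O7 as its new neighbour on the alkene.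

Both barriers count from the minimum at the reactant end of the path, at B3LYP-D3(BJ)/def2-SVP in the gas phase, with geometries and harmonic frequencies of that level; in this class one molecule passes through the saddle point. Zero-point energy is what a molecule's vibrations keep at absolute zero; a barrier takes in its change from starting point to saddle point. With zero-point energy the barrier of this step reads 63.9 kcal/mol, in electronic energy 66.9 kcal/mol: they differ by the correction, -3.0 kcal/mol. The class is counted over 111 steps: their median correction is -2.5 kcal/mol, and four in five of them fall between -2.8 kcal/mol and -1.6 kcal/mol; the step told here lies under that range. An estimate for a further step of the class: its electronic barrier with 2.5 kcal/mol taken off, give or take 0.9 kcal/mol; at least four counted steps in five bear that out. Here: 64.4 kcal/mol with the median correction, 63.9 kcal/mol by the calculation: 0.5 kcal/mol apart, inside the margin; the margin is the longer of that range's two sides from the median, so a step beyond the end nearer the median can still lie inside it.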